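Two bonds have to be made in `FC(F)[C:1]#[N+:3][S-:8].CC[C:5]#[C:4]C(=O)OC>>CC[c:5]1[c:1](C(F)F)[n:3][s:8][c:4]1C(=O)OC`: C1-C5 and S8-C4. None has to be broken outright, yet two others change. C1-N3 drops to a double bond in a Kekulé drawing of the new ring, and C5-C4 drops to a double bond in the same drawing; both are triple bonds on the left of the arrow.

The first partner, `FC(F)[C:1]#[N+:3][S-:8]`, is a nitrile sulfide: a chain of three atoms, carbon C1, nitrogen N3 and sulfur S8, with a formal positive charge on N3 and a formal negative charge on S8. C1 also carries a difluoromethyl group. The second partner, `CC[C:5]#[C:4]C(=O)OC`, is an alkyne, and its two triple-bonded carbons differ: C5 carries an ethyl group, C4 a methyl ester group.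

The two ends of the chain have to reach the two alkyne carbons, C1 going to one and S8 to the other. Two pairings can be drawn, each with its own product. The pairing in this step is C1 with C5 and S8 with C4, which places the ethyl group next to the difluoromethyl group and the ester group next to sulfur.

The product, `CC[c:5]1[c:1](C(F)F)[n:3][s:8][c:4]1C(=O)OC`, is an isothiazole, a five-membered ring with sulfur and nitrogen as neighbours. Round the ring the atoms run S8, N3, C1, C5, C4 and back to S8. The nitrogen-sulfur bond of the chain stays in place, and the formal charges on N3 and S8 are gone, the product being drawn neutral. What remains to be asked is the height of the barrier to this step.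

No structure was relaxed in a solvent: each number there rests on single points at the gas-phase geometries and is set against the gas phase; energies are electronic, at B3LYP-D3(BJ)/def2-SVP, the barrier counted from the complex of the two partners; 0.5 kcal/mol or less counts as about the same. The calculation gives this step a barrier of 10.9 kcal/mol in the gas phase. With the conductor-like model, acetonitrile raises the barrier by 1.7 kcal/mol; toluene raises it by 0.9 kcal/mol. With SMD, acetonitrile raises the barrier by 2.3 kcal/mol; toluene raises it by 1.6 kcal/mol. The two continuum models part most for toluene: SMD gives a barrier 0.7 kcal/mol higher than the conductor-like model. By charge is meant the IAO charge. As drawn, the labelled atoms are C1, N3 and S8 of the nitrile sulfide chain and C5 and C4 of the alkyne; at them C1-C5 and S8-C4 form, and C1-N3 and C5-C4 each drop to a double bond. Signs aside, the labelled atoms bear about as much charge at the transition state as at the reactant end of the path. Of every 100 steps computed alike whose labelled atoms bear about as much charge, signs aside, at the transition state, acetonitrile in the conductor-like model lowers the barrier in 48, leaves it about the same in 35 and raises it in 17: this step is one of the 17 with the higher barrier; in SMD acetonitrile raises this step's barrier.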